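`C/[CH:4]=[CH:2]/[CH:8]=[O:1].C1C[CH:3]=[CH:7]1`

Start with what sits on the reacting atoms. One partner is an unsaturated aldehyde: O1 is double-bonded to C8, C8 carries a hydrogen and is joined to C2, and C2 is double-bonded to C4, which bears a methyl group. The other partner is a four-membered ring with one double bond, between C7 and C3, and two methylene groups make up the rest of that ring. As drawn, the reaction is `C/[CH:4]=[CH:2]/[CH:8]=[O:1].C1C[CH:3]=[CH:7]1>>C[C@@H:4]1[CH:2]=[CH:8][O:1][C@H:3]2CC[C@@H:7]12`. As drawn, from left to right, this step is a hetero-Diels-Alder reaction of a heterodiene with an alkene. Two bonds form, C4-C7 and O1-C3, and they close a six-membered ring that holds the oxygen and is fused to the four-membered ring. C2-C8 rises to a double bond, while C8-O1, C4-C2 and C7-C3 each drop to a single bond.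

The forecaster reasoned that the carbon end of the heterodiene was electron-poor and that the carbonyl oxygen was a poor nucleophile. It expected a weak electronic match with a plain alkene and a barrier above that of well-matched all-carbon partners. It also expected the pi bond of the four-membered ring to be high in energy and easy to engage. That ease, and the change of the ring's trigonal carbons to tetrahedral ones, should offset part of the cost. The forecaster reasoned that trading a carbon-oxygen pi bond for a carbon-oxygen single bond was less favorable than the all-carbon case. The relief in the four-membered ring and the enol ether link in the product should make up part of that, and the step should be clearly downhill.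

The setting, unless another is named: electronic energy, ωB97M-V/def2-TZVP//B3LYP-D3(BJ)/def2-SVP, the gas phase, with a barrier measured from the separated molecules. The calculation locates an exo transition state, its reacting atoms forming a ring of six atoms. This saddle point comes with a barrier of 22.2 kcal/mol above the separated molecules, in electronic energy at ωB97M-V/def2-TZVP//B3LYP-D3(BJ)/def2-SVP in the gas phase. On that height, the blind forecast of 21.0 kcal/mol for the barrier in electronic energy above the separated molecules at ωB97M-V/def2-TZVP//B3LYP-D3(BJ)/def2-SVP in the gas phase turned out 1.2 kcal/mol too low, which counts as a hit.

The complex that the two partners form is a second starting point, and from it the calculation has a barrier of 23.9 kcal/mol above the complex of the two partners, in electronic energy at ωB97M-V/def2-TZVP//B3LYP-D3(BJ)/def2-SVP in the gas phase. Counted from the complex of the two partners the barrier in electronic energy at B3LYP-D3(BJ)/def2-SVP in the gas phase is 3.8 kcal/mol higher than counted from the separated molecules. The depth of the complex is no sharp number here: in a double-zeta basis close partners borrow each other's basis functions, and that lowers both the complex and the transition state by a few kcal/mol against the separated molecules.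

Now keep the structures and change the method. One set of structures, the saddle point and the minima on both sides as optimised at B3LYP-D3(BJ)/def2-SVP, gives a barrier in electronic energy above the separated molecules in the gas phase of 16.0 kcal/mol at B3LYP-D3(BJ)/def2-SVP, 20.1 kcal/mol at B3LYP-D3(BJ)/def2-TZVP, 18.7 kcal/mol at M06-2X/6-31G(d), 17.7 kcal/mol at PBE0-D3(BJ)/def2-TZVP and 22.2 kcal/mol at ωB97M-V/def2-TZVP. The shifts against the geometry's own level come one method at a time. With B3LYP-D3(BJ)/def2-SVP as the reference, B3LYP-D3(BJ)/def2-TZVP//B3LYP-D3(BJ)/def2-SVP gives a barrier, counted from the separated molecules, that is 4.1 kcal/mol higher, in electronic energy in the gas phase. Next, with B3LYP-D3(BJ)/def2-SVP as the reference, M06-2X/6-31G(d)//B3LYP-D3(BJ)/def2-SVP gives a barrier, counted from the separated molecules, that is 2.7 kcal/mol higher, in electronic energy in the gas phase. Then, with B3LYP-D3(BJ)/def2-SVP as the reference, PBE0-D3(BJ)/def2-TZVP//B3LYP-D3(BJ)/def2-SVP gives a barrier, counted from the separated molecules, that is 1.7 kcal/mol higher, in electronic energy in the gas phase.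

The step ends with a -31.7 kcal/mol reaction energy between the minima at the two ends of the path, in electronic energy at ωB97M-V/def2-TZVP//B3LYP-D3(BJ)/def2-SVP in the gas phase. The path also carries a -29.6 kcal/mol reaction energy between the minima at the two ends of the path, in electronic energy at B3LYP-D3(BJ)/def2-SVP in the gas phase. The two sides show a -33.4 kcal/mol reaction energy between the separate, relaxed molecules of the two sides, in electronic energy at ωB97M-V/def2-TZVP//B3LYP-D3(BJ)/def2-SVP in the gas phase. The blind forecast of -30.0 kcal/mol for the reaction energy in electronic energy between the separate, relaxed molecules of the two sides at ωB97M-V/def2-TZVP//B3LYP-D3(BJ)/def2-SVP in the gas phase turned out 3.4 kcal/mol too high.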